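The forecaster could see the drawn structures, the list of bonds that change, and the method and medium that were asked about. It saw no energy, no distance and no geometry from the calculation. The starting material is `[CH2:7]=[C:5](/[CH:9]=[CH:1]\C)[N:3](O)O`, a diene that carries a nitrogen with two hydroxyl groups on one of its inner carbons, C5. The product is `[CH2:7]=[C:5]1[CH-:9][C@@H:1](C)[N+:3]1(O)O`. As drawn, N3-C1 forms. N3 is joined to C5, C5 to C9 and C9 to C1. The new bond closes a ring of four atoms. In the product drawing N3 carries a formal positive charge and C9 a formal negative charge, C1 keeps its methyl group, and the methylene end C7 stays outside the ring.

From the structures the forecaster reasoned that the lone pair on nitrogen would have to attack the far alkene carbon and push the electrons of the double bond onto the neighbouring carbon. It reasoned that separated charges would arise with no counterion and no solvent to steady them. The forecaster judged that the two hydroxyl groups should make the nitrogen a poor nucleophile, and that the lone pair would have to be pulled out of conjugation with the neighbouring double bond. The forecaster thought that the attacked carbon would be an unactivated alkene carbon, and that the new carbanion would get only weak help from the double bond outside the ring. The small ring and the bending of the diene were expected to add to the cost. The forecaster concluded that the product should lie high in energy, so that the transition state should look like it. The new bond was expected to be largely made there, with a length not much above that of an ordinary single bond. The forecaster assumed that a large part of the cost of the reaction would have to be paid before the saddle point, and it reasoned toward its barrier from that.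

Now the calculation, beginning with the geometry of the saddle point. The reacting atoms form a ring of four atoms there, and the structure has a single imaginary frequency of 511i cm-1. The calculation gives N3-C1 measuring 1.90 Å at the transition state, against N3-C1 measuring 1.55 Å at the product end of the path. On that distance: the blind forecast of 1.85 Å for N3-C1 at the transition state was 0.05 Å too short, which counts as a hit.

The next question is how far the bonding has come. A word on the measures: the bond orders are of Wiberg's kind, in the IAO basis and the charges are IAO charges, at B3LYP-D3(BJ)/def2-SVP. The calculation gives an N3-C1 bond order of 0.53 at the transition state, and N3-C1 stands at 61% of its change in bond order. Around the ring it gives a C9-C1 bond order of 1.23 and a C5-C9 bond order of 1.32, and for the bond to the methylene end a C5-C7 bond order of 1.61. As for the course of these changes, along the path the bonds change in one stage. The charges on the two atoms that join can be followed as well. The calculation starts with N3 with a charge of 0.11 e at the reactant end of the path and C1 with a charge of -0.11 e. At the saddle point it gives N3 with a charge of 0.25 e at the transition state and C1 with a charge of 0.04 e. On the position of the saddle point along the path: the blind forecast that the transition state would be late holds: the saddle point is late.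

That leaves the energies. The convention comes before them: energies are given in electronic energy at ωB97M-V/def2-TZVP//B3LYP-D3(BJ)/def2-SVP in the gas phase, unless something else is named, and a barrier is counted from the minimum at the reactant end of the path. For the step from end to end the calculation gives a 51.1 kcal/mol reaction energy in electronic energy between the minima at the two ends of the path at ωB97M-V/def2-TZVP//B3LYP-D3(BJ)/def2-SVP in the gas phase. Two further methods were tried on the same geometries. One gives a 64.9 kcal/mol barrier in electronic energy above the minimum at the reactant end of the path at B3LYP-D3(BJ)/def2-SVP in the gas phase. The other gives a 66.3 kcal/mol barrier in electronic energy above the minimum at the reactant end of the path at M06-2X/def2-TZVP//B3LYP-D3(BJ)/def2-SVP in the gas phase. The reference method gives a 65.1 kcal/mol barrier in electronic energy above the minimum at the reactant end of the path at ωB97M-V/def2-TZVP//B3LYP-D3(BJ)/def2-SVP in the gas phase. On the barrier: the blind forecast of 47.0 kcal/mol for the barrier in electronic energy above the minimum at the reactant end of the path at ωB97M-V/def2-TZVP//B3LYP-D3(BJ)/def2-SVP in the gas phase was 18.1 kcal/mol too low.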